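Today, start with the ring of atoms in which the bonds change, and for that you need the reaction as drawn: `CS(=O)(=O)/[CH:2]=[CH:6]/[CH:5]=[CH2:1].CO/[CH:3]=[CH:9]/C#N>>CO[C@H:3]1[CH2:1][CH:5]=[CH:6][C@@H:2](S(C)(=O)=O)[C@@H:9]1C#N`. Read the labels with care. C1 is a methylene end, C2 carries the methylsulfonyl group, C3 carries the methoxy group and C9 carries the cyano group. At the saddle point the reacting atoms form a ring of six atoms: C1, C5, C6, C2, C9 and C3. Its shape is exo, with the cyano group as the reference.

Which bonds change? C1-C3 forms, and C2-C9 forms. C5-C6 rises to a double bond. C1-C5 drops to a single bond, C6-C2 drops to a single bond and C3-C9 drops to a single bond. The step drawn here, read from left to right, is a Diels-Alder reaction.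

Where was this saddle point found? It was optimised at B3LYP-D3(BJ)/def2-SVP in the gas phase, and so were the minima on both sides. Every other level you meet today is a single point on those geometries. Two questions are now open. How high is the barrier at each level? And how large is the reaction energy at each?

The setting, unless another is named: electronic energy, B3LYP-D3(BJ)/def2-SVP, the gas phase, with a barrier measured from the separated molecules. How high is the barrier where the geometry was found? The calculation gives a 16.1 kcal/mol barrier in electronic energy above the separated molecules at B3LYP-D3(BJ)/def2-SVP in the gas phase. What do the single points say? One of them comes to a 30.9 kcal/mol barrier in electronic energy above the separated molecules at B3LYP/6-31G(d)//B3LYP-D3(BJ)/def2-SVP in the gas phase. The other comes to a 14.5 kcal/mol barrier in electronic energy above the separated molecules at PBE0-D3(BJ)/def2-SVP//B3LYP-D3(BJ)/def2-SVP in the gas phase.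

Now the reaction energies, in the same order. You start from a -40.7 kcal/mol reaction energy in electronic energy between the separate, relaxed molecules of the two sides at B3LYP-D3(BJ)/def2-SVP in the gas phase. The first single point yields a -25.5 kcal/mol reaction energy in electronic energy between the separate, relaxed molecules of the two sides at B3LYP/6-31G(d)//B3LYP-D3(BJ)/def2-SVP in the gas phase. The second yields a -49.0 kcal/mol reaction energy in electronic energy between the separate, relaxed molecules of the two sides at PBE0-D3(BJ)/def2-SVP//B3LYP-D3(BJ)/def2-SVP in the gas phase.

Back to the saddle point. How far does each single point stand from the barrier you started with? Take them in the same order again. In electronic energy in the gas phase, the change from B3LYP-D3(BJ)/def2-SVP to B3LYP/6-31G(d)//B3LYP-D3(BJ)/def2-SVP raises the barrier, counted from the separated molecules, by 14.8 kcal/mol. For the remaining one, in electronic energy in the gas phase, the change from B3LYP-D3(BJ)/def2-SVP to PBE0-D3(BJ)/def2-SVP//B3LYP-D3(BJ)/def2-SVP lowers the barrier, counted from the separated molecules, by 1.6 kcal/mol. Outside that comparison, ωB97M-V/def2-TZVP, which benchmarks usually find more accurate, gives this step a barrier of 25.2 kcal/mol on the same geometries.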